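How high is the barrier for these two ketenes, and how far does that number differ from one level of theory to another?

Let us start with the drawing, `FC(F)(F)C=[C:6]=[O:8].CC(C)[C:7](C)=[C:4]=O>>CC(C)[C@:7]1(C)/[C:6](=C/C(F)(F)F)[O:8][C:4]1=O`. On the left, C6 is the central carbon of the first ketene, doubly bonded to O8 and to a carbon that carries the trifluoromethyl group and one hydrogen. In the second ketene the central carbon is C4, and its neighbour C7 carries a methyl group and an isopropyl group. On the right, C7 is bonded to C6 and C4 is bonded to O8, so a four-membered ring of C7, C6, O8 and C4 closes. C7-C6 and C4-O8 are the two new bonds. C7-C4 drops to a single bond, and C6-O8 drops to a single bond. Outside the ring, C6 has a double bond to the carbon with the trifluoromethyl group, and C4 carries a carbonyl oxygen.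

As drawn, from left to right, this step is a [2+2] cycloaddition of two ketenes to a 4-alkylidene beta-lactone (the diketene type).

Two questions are open now. How high is the saddle point between these two sides, and what energy separates the sides themselves? The saddle point and the minima on both sides were optimised at B3LYP-D3(BJ)/def2-SVP, and each other level is a single point on those geometries. Unless something else is named, barriers are counted from the separated molecules and given in electronic energy, in the gas phase, at B3LYP-D3(BJ)/def2-SVP.

For the climb to the saddle point, the calculation gives a 12.9 kcal/mol barrier above the separated molecules, in electronic energy at B3LYP-D3(BJ)/def2-SVP in the gas phase. Between the two sides it finds a reaction energy of -31.8 kcal/mol between the separate, relaxed molecules of the two sides, in electronic energy at B3LYP-D3(BJ)/def2-SVP in the gas phase.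

What does the barrier come to with a change of basis set? The climb comes out as a 15.3 kcal/mol barrier above the separated molecules, in electronic energy at B3LYP-D3(BJ)/def2-TZVP//B3LYP-D3(BJ)/def2-SVP in the gas phase. From B3LYP-D3(BJ)/def2-SVP to B3LYP-D3(BJ)/def2-TZVP//B3LYP-D3(BJ)/def2-SVP the barrier, counted from the separated molecules, rises by 2.4 kcal/mol; both barriers are in electronic energy in the gas phase. On the same geometries, the two sides are separated by a reaction energy of -24.9 kcal/mol between the separate, relaxed molecules of the two sides, in electronic energy at B3LYP-D3(BJ)/def2-TZVP//B3LYP-D3(BJ)/def2-SVP in the gas phase.

And with a change of functional, the saddle point stands at an 11.2 kcal/mol barrier above the separated molecules, in electronic energy at PBE0-D3(BJ)/def2-TZVP//B3LYP-D3(BJ)/def2-SVP in the gas phase. From B3LYP-D3(BJ)/def2-SVP to PBE0-D3(BJ)/def2-TZVP//B3LYP-D3(BJ)/def2-SVP the barrier, counted from the separated molecules, falls by 1.7 kcal/mol; both barriers are in electronic energy in the gas phase. The two sides are then separated by a reaction energy of -33.9 kcal/mol between the separate, relaxed molecules of the two sides, in electronic energy at PBE0-D3(BJ)/def2-TZVP//B3LYP-D3(BJ)/def2-SVP in the gas phase.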